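Let us stand at the reactant end, where every atom still has the neighbours it has in the drawing. On the left of the board we have the azide `N#CC[N:1]=[N+:9]=[N-:7]`, on the right the alkyne `c1ccc([C:3]#[CH:5])nc1`. In the azide, N1 carries the methylene group that leads on to the cyano group; N9 is the middle nitrogen with the formal positive charge; N7 is the terminal nitrogen with the formal negative charge. In the alkyne, C3 is the carbon attached to the pyridine ring, and C5 is the terminal carbon with its hydrogen.

The product is `N#CC[n:1]1[n:9][n:7][cH:5][c:3]1-c1ccccn1`. We read the changes off the two drawings. N1-C3 forms, and N7-C5 forms, so a five-membered ring closes from three nitrogens and two carbons. In that ring the pyridyl group and the cyanomethyl group end up on neighbouring atoms. Two more bonds take part: C3-C5 drops from the triple bond of the alkyne to a bond within the new ring, and the calculation also counts N9-N7 among the bonds whose order goes down.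

We write our questions in the corner. Where on the path does the transition state lie? How high is it? Do the bonds change in one go or in separate stages? And how far has each new bond come at the top?

A word on the yardsticks before we walk: the bond orders are of Wiberg's kind, in the IAO basis and the charges are IAO charges. For the energies, the level is B3LYP-D3(BJ)/def2-SVP in the gas phase and the energies are given in electronic energy, unless something else is named; a barrier is counted from the complex of the two partners.

Now we move along the path and watch the two gaps, from N1 to C3 and from N7 to C5. On the location of the summit, the transition state comes at 31% of the stretch of the path in which the bonds change. Judged by how far the bond changes have come, the transition state is early. The climb comes out as a 20.5 kcal/mol barrier in electronic energy above the complex of the two partners at B3LYP-D3(BJ)/def2-SVP in the gas phase. On the same geometries the second method yields a 24.1 kcal/mol barrier in electronic energy above the complex of the two partners at ωB97M-V/def2-TZVP//B3LYP-D3(BJ)/def2-SVP in the gas phase.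

What about the two new bonds at that summit? In the calculation, N7-C5 and N1-C3 are about equally far along at the transition state. As for the shape of the whole event, along the path the bonds change in one stage.

We walk on past the summit and look again at the two gaps, now asking what the distances and bond orders have become and where the energy stands. 48% into the stretch of the path in which the bonds change, the electronic energy at B3LYP-D3(BJ)/def2-SVP in the gas phase stands at 15.1 kcal/mol above the complex of the two partners; N1-C3 is 2.04 Å long (bond order 0.48), N7-C5 is 1.94 Å long (0.59).

To mark the midpoints of the two new bonds, we note that N1-C3 reaches half of its change at 57% of the stretch of the path in which the bonds change, and N7-C5 reaches half of its change at 54% of that stretch.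

What remains is the product end. There we look at the ring once more, at the same two contacts, and at the energy relative to our starting complex. 98% into the stretch of the path in which the bonds change, the electronic energy at B3LYP-D3(BJ)/def2-SVP in the gas phase stands at 52.3 kcal/mol below the complex of the two partners; N1-C3 is 1.48 Å long (bond order 1.14), N7-C5 is 1.38 Å long (1.31).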